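Bonds to make and bonds to rework, by label, in `CC(=O)c1cccc([C:9]#[N+:4][S-:5])c1.C[CH:6]=[CH2:7]>>CC(=O)c1cccc([C:9]2=[N:4][S:5][C@H:6](C)[CH2:7]2)c1`: C9-C7 and S5-C6 form, while C9-N4 and C7-C6 change order. The step drawn here, read from left to right, is a 1,3-dipolar cycloaddition of a nitrile sulfide to an alkene.

Two bonds form and none breaks outright. The left-hand molecule is a benzene ring with two groups in a meta relationship: an acetyl group and the nitrile sulfide unit. C9 is attached directly to the ring, carries no hydrogen and is triple-bonded to N4. N4 has a formal plus charge and is bonded to S5, which has a formal minus charge and no other neighbour. The partner is propene: C6 carries one hydrogen and the methyl group, C7 is the methylene end with two hydrogens, and C7-C6 is the double bond. The drawn pairing joins the methylene end C7 to C9 and the methyl-bearing C6 to S5. C9-N4 drops to a double bond. C7-C6 drops to a single bond. The nitrogen-sulfur link stays in place as drawn, and the benzene ring and the acetyl group carry no changed bond.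

The product is neutral and holds a new five-membered ring of C9, N4, S5, C6 and C7. C9 now bears the benzene ring, and C6 is a stereocentre with one configuration drawn, bearing S5, the methyl group and one hydrogen.

Counted from the separated molecules: electronic energies, gas phase, geometries from B3LYP-D3(BJ)/def2-SVP throughout. From B3LYP-D3(BJ)/def2-SVP to ωB97M-V/def2-TZVP this step's barrier goes from 4.5 kcal/mol to 9.1 kcal/mol: by +4.6 kcal/mol. In its class, 462 steps computed alike, the same change comes to +5.1 kcal/mol in the median and to between +4.1 kcal/mol and +6.2 kcal/mol in eight of ten: this step lies inside that span. In eight of ten or more of these steps the class's median, added to the barrier at B3LYP-D3(BJ)/def2-SVP, gave the barrier at ωB97M-V/def2-TZVP to within 1.1 kcal/mol: on a next step of the class computed alike allow for that much. For this step the sum is 9.6 kcal/mol and the barrier at ωB97M-V/def2-TZVP 9.1 kcal/mol: 0.5 kcal/mol apart, within the allowance; without the median added the miss is 4.6 kcal/mol; this step is one of the 462 steps counted.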